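In `C/[CH:1]=[C:3](C)\[C:4](N)=[CH:7]/N>>C[CH:1]1[C:3](C)=[C:4](N)[CH:7]1N` one bond has to be made, C7-C1, and three bonds change their order, C4-C7, C4-C3 and C3-C1, while none is broken. Sorted by what happens to the bonds, this step stands with steps that start from one molecule, from a public data set, recomputed alike, in which likewise a carbon-carbon bond forms, a carbon-carbon single bond becomes a double bond and two carbon-carbon double bonds become single bonds. Of a structure only the changing bonds, and which of them have an atom in common, decide on membership; 10 non-hydrogen atoms is the largest member's size. The reactant is an open-chain diene: a chain of four carbons, C1, C3, C4 and C7, carries double bonds between C1 and C3 and between C4 and C7, and the single bond C4-C3 links the two. C1 bears one hydrogen and a methyl group, C3 a methyl group, C4 an amino group, and C7 one hydrogen and an amino group. C1 and C7 are the ends of the chain, and C7-C1 forms between them as a new carbon-carbon single bond. C4-C7 drops to a single bond, C3-C1 drops to a single bond, and C4-C3 rises to a double bond. At the saddle point the reacting atoms form a ring of four atoms. The product is a cyclobutene, new in its four-membered ring: the ring double bond C4-C3 carries the methyl group on C3 and the amino group on C4, and the saturated ring carbons C1 and C7 each bear one hydrogen, with a methyl group on C1 and an amino group on C7. Gas phase, electronic energies, barriers from the minimum at the reactant end of the path; the geometries come from B3LYP-D3(BJ)/def2-SVP. From M06-2X/def2-TZVP to ωB97M-V/def2-TZVP this step's barrier goes from 51.1 kcal/mol to 49.5 kcal/mol: by -1.6 kcal/mol. Its class, 388 steps computed alike, has a median of -1.5 kcal/mol for that change, with eight of ten from -1.9 kcal/mol to -1.1 kcal/mol: this step lies inside that span. With the median of the class added, the barrier at M06-2X/def2-TZVP met the one at ωB97M-V/def2-TZVP within 0.4 kcal/mol in eight of ten or more of the counted steps; the same sum and allowance serve for a next step computed alike. Two distances for this step: 1.6 kcal/mol between its barriers at M06-2X/def2-TZVP and at ωB97M-V/def2-TZVP as they stand, 0.1 kcal/mol once the median is added (49.6 kcal/mol): the latter is within the allowance. This step is itself among the 388 steps counted.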